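`C[c:4]1c(=O)o[cH:3][cH:6][cH:1]1.CS[C:2]#[CH:9]>>CS[C:2]1=[CH:9][C@@H:3]2OC(=O)[C@@:4]1(C)[CH:1]=[CH:6]2`

`C[c:4]1c(=O)o[cH:3][cH:6][cH:1]1.c1csc([C:2]#[CH:9])c1>>C[C@:4]12C(=O)O[C@H:3]([CH:6]=[CH:1]1)[CH:9]=[C:2]2c1cccs1`

The pair shown is made of two reactions of a single class: from left to right as drawn, a Diels-Alder reaction of a 2-pyrone with an alkyne each time.

The single change between the two structures is the group on C2: the methylthio member has a methylthio group there, joined through its sulfur, and the 2-thienyl member has a 2-thienyl group, joined through the ring carbon next to the thiophene sulfur. On the left-hand side of each reaction stand two molecules. One is the pyrone, identical in both members: a six-membered ring of five carbons and one oxygen, with a carbonyl group between the ring oxygen and C4, a methyl group on C4, and C3 bonded to the ring oxygen. The other is a terminal alkyne, with C2 triple-bonded to C9 and a hydrogen on C9. On the right-hand side of each reaction stands one molecule, a bicycle in which the carbonyl carbon and the ring oxygen bridge C4 and C3. In both members, two bonds form, C4-C2 and C3-C9, and no bond between two atoms is gone. C4-C1 and C6-C3 each drop to a single bond, and C1-C6 rises to a double bond. C2-C9 is triple on the left-hand side and double on the right-hand side. The changed group sits on C2 on both sides, directly on an atom whose bonds change: on the right-hand side, that atom is bonded to C4 and C9.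

Which member has the lower, that is the more negative, reaction energy is said only for differences above 1.0 kcal/mol; a reaction energy is, for both members, the difference between the separate, relaxed molecules of the two sides, left-hand side subtracted from right-hand side; gas phase and electronic energy are common to the four reaction energies; structures are not part of the comparison: reactants and products are those optimised at B3LYP-D3(BJ)/def2-SVP for both levels.

The methylthio member's reaction energy at B3LYP-D3(BJ)/def2-SVP amounts to -35.2 kcal/mol, the 2-thienyl member's to -33.5 kcal/mol; the methylthio member's reaction energy is the lower of the two, by 1.7 kcal/mol.

At ωB97M-V/def2-TZVP, -36.9 kcal/mol is computed as the reaction energy of the methylthio member, -36.4 kcal/mol as that of the 2-thienyl member; the two differ by 0.5 kcal/mol: too close to call.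

The 2-thienyl member's reaction energy less the methylthio member's equals the energy of an exchange on paper, in which the 2-thienyl member's reaction runs forwards and the methylthio member's backwards.

From B3LYP-D3(BJ)/def2-SVP to ωB97M-V/def2-TZVP, -1.7 kcal/mol is the shift of the methylthio member's reaction energy and -2.9 kcal/mol that of the 2-thienyl member's; with its sign, the difference is +1.7 kcal/mol before and +0.5 kcal/mol after the change, 1.2 kcal/mol apart.

In this class, where 533 pairs of 315 reactions are counted, the median shift of a reaction energy is 1.9 kcal/mol in size, the median change of a difference 0.4 kcal/mol; eight in ten differences change by 0.9 kcal/mol or less; a lower member can be named at B3LYP-D3(BJ)/def2-SVP in 414 pairs: at ωB97M-V/def2-TZVP the same member is lower in 391, the other in none, and the call is too close in 23; that count includes this pair.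

In the case of one more pair from this class, carry the difference at B3LYP-D3(BJ)/def2-SVP over unchanged; eight times out of ten the difference at ωB97M-V/def2-TZVP lies within 0.9 kcal/mol of that; the lower member stays the lower in 391 of 414 pairs that can be ranked; one reaction energy alone shifts by 1.9 kcal/mol in the median, at least double the 0.4 kcal/mol of a difference; what is measured is the change of level, not the error of either level.

This pair: a change of 1.2 kcal/mol in the difference, outside the 0.9 kcal/mol that covers eight pairs in ten; the methylthio member lies lower at B3LYP-D3(BJ)/def2-SVP, while at ωB97M-V/def2-TZVP no lower member can be named.

How often such an estimate holds was counted on some computed cases of the class; for further cases it may hold less often.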